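The bonds to be broken in `CC[C:5]1(CC)[N:9]=[N:4][CH2:8][S:1]1>>CC[C-:5](CC)[S+:1]=[CH2:8].[N:9]#[N:4]` are C8-N4 and N9-C5. As drawn, from left to right, this step is a loss of dinitrogen from a 2,5-dihydro-1,3,4-thiadiazole to a reactive thiocarbonyl ylide, which goes on to a thiirane in the Barton-Kellogg olefination. The reactant, `CCC1(CC)N=NCS1`, is a five-membered ring of two carbons, two nitrogens and one sulfur. In the labelled form, `CC[C:5]1(CC)[N:9]=[N:4][CH2:8][S:1]1`, C5 carries two ethyl groups and is bonded to S1 and N9, N9 is doubly bonded to N4, and C8, which bears two hydrogens, is bonded to N4 and S1. The product side holds two separate molecules. One is dinitrogen, `[N:9]#[N:4]`, made up of N9 and N4; here N4-N9 rises to a triple bond. The other is the open chain `CC[C-:5](CC)[S+:1]=[CH2:8]`, with S1 between C5 and C8. No pair of atoms that is unbonded in the reactant is bonded on the product side. C8-S1 rises to a double bond, making C8 a methylene end. S1 carries a formal positive charge, and C5, with its two ethyl groups, a formal negative charge. The geometries come from B3LYP-D3(BJ)/def2-SVP and stay the same at both levels; all energies are electronic energies in the gas phase; by reaction energy is meant the difference between the separate, relaxed molecules of the two sides. This step's reaction energy reads 14.7 kcal/mol at B3LYP-D3(BJ)/def2-SVP and 3.8 kcal/mol at B3LYP-D3(BJ)/def2-TZVP; that is a shift of -10.9 kcal/mol. Over 31 counted steps of this class, shifts run from -10.9 kcal/mol to -8.9 kcal/mol in eight cases of ten, with a median of -9.8 kcal/mol; this step, one of those counted, lies at the lower end of that span. For a further step of this class, take 9.8 kcal/mol off its reaction energy at B3LYP-D3(BJ)/def2-SVP to estimate the one at B3LYP-D3(BJ)/def2-TZVP, give or take 1.1 kcal/mol, that span's farthest reach from its median; that margin is on the change of level alone. On this step: 14.7 kcal/mol less 9.8 kcal/mol gives 4.9 kcal/mol; at B3LYP-D3(BJ)/def2-TZVP the calculation gives 3.8 kcal/mol, 1.1 kcal/mol away, inside the margin.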